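How far does the barrier of this step depend on the kind of calculation, and what should I allow for on a next step of its kind?

Let us begin with the groups that sit on the reacting atoms in the drawing: `[H]/N=C(\C)[N@H+:5]([C:1]#C)[CH2-:8]>>[H]/N=C(\C)[NH:5][CH2:8][C:1]#C`. Sorted by what happens to the bonds, this step stands with steps that start from one molecule, from a public data set, recomputed alike, in which likewise a carbon-carbon bond forms and a carbon-nitrogen bond breaks. Membership goes by the changing bonds and by which of them share an atom, not by what else the molecule bears; the largest member has 10 non-hydrogen atoms.

The reactant is one neutral molecule with two opposite formal charges on neighbouring atoms. N5 carries the plus charge and four substituents: a hydrogen, the ethynyl group through its inner carbon C1, the methylene carbon C8, and an imino carbon that bears a methyl group and a double bond to a nitrogen with one hydrogen. C8 carries the minus charge and two hydrogens. C1 has a single bond to N5 and a triple bond to the terminal carbon of the ethynyl group, which bears one hydrogen. The three reacting atoms form a chain, C8, N5, C1, with N5 in the middle. The N5-C1 bond breaks and the C8-C1 bond forms, so the ethynyl group passes from N5 to the neighbouring carbon C8. In the product the new C8-C1 bond makes C8 a neutral methylene between N5 and the ethynyl group, and N5, neutral as well, now bears its hydrogen, C8 and the imino carbon.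

Geometries from B3LYP-D3(BJ)/def2-SVP; on them electronic energies in the gas phase, barriers from the minimum at the reactant end of the path. At M06-2X/def2-TZVP this step's barrier is 11.3 kcal/mol, at ωB97M-V/def2-TZVP 11.0 kcal/mol: a move by -0.3 kcal/mol. Of its class 155 steps are computed alike: for them that move has a median of -0.4 kcal/mol, and eight of ten lie between -1.3 kcal/mol and +1.2 kcal/mol: this step lies inside that span. The class's median move is small, -0.4 kcal/mol, so it is the allowance that counts; the barrier at ωB97M-V/def2-TZVP of a next step computed alike is estimated by its barrier at M06-2X/def2-TZVP with the class's median added, give or take 1.6 kcal/mol: eight of ten or more of the counted steps lay inside. This step's own barriers, 11.3 kcal/mol at M06-2X/def2-TZVP and 11.0 kcal/mol at ωB97M-V/def2-TZVP, differ by 0.3 kcal/mol; the sum with the median, 10.9 kcal/mol, is 0.1 kcal/mol off, within the allowance. The 155 steps counted include this step.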